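The forecaster in this case saw the structures and the bonds that change, and it saw no number of the calculation. The reaction as drawn is `N(C(c1cc2c(cc1O)cccc2)=O)/N=C/c1[c:6]([O:4][C:9]([CH:8]=[CH2:2])(C)C)[cH:5]c2ccccc2c1>>[O:4]=[C:6]1[C@@H:5]([CH2:2][CH:8]=[C:9](C)C)c2c(C=C1/C=N/NC(=O)c1cc3c(cccc3)cc1O)cccc2`. The step is a Claisen shift of an allyl aryl ether.

In the reactant, O4 links the ring carbon C6 to C9, and C9 bears two methyl groups and a vinyl group ending in C2. C5 is a ring carbon beside C6 and bears a hydrogen. The hydrazone side chain stands on the other ring carbon beside C6. The new bond C2-C5 forms and C9-O4 breaks. In the product, C6 carries O4 as a ketone, and C5 bears a hydrogen and the new side chain, in which the double bond has moved from C2-C8 to C8-C9.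

The forecaster reasoned that attack at C5 would disturb only one ring of the naphthalene and leave the other benzene ring intact. It thought that this should make the step cheaper than in an allyl ether of plain benzene. It also argued that C5 should have strong double-bond character. The forecaster judged that the two methyl groups on C9 should weaken the carbon-oxygen bond and lower the barrier further. It assumed that the tertiary carbon would stabilize developing positive and radical character. The hydrazone was thought to have only a small effect on the barrier. The forecaster expected the tertiary centre to make the transition state dissociative and to stretch C9-O4 strongly. It expected C2-C5 to remain long there because it thought the attack on C5 would come late relative to the cleavage.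

The neural network potential OrbMol v2 produced energies and structures. The zero is the path's first minimum, in gas-phase electronic energy.

The step has a reaction energy of -4.0 kcal/mol between the two end minima. The same calculation arrives at a barrier that comes to 28.1 kcal/mol. The blind guess of 27.0 kcal/mol for the barrier lay 1.1 kcal/mol too low. The path began from a single initial conformer.

Now the bonds themselves. Bond orders are Wiberg values, taken from GFN2-xTB. The saddle point carries a C9-O4 bond order of 0.30 at the saddle and a C2-C5 bond order of 0.31. On the ring side, the same structure has a C6-C5 bond order of 1.26 and an O4-C6 bond order of 1.43. On the allyl side, it has a C8-C9 bond order of 1.37 and a C2-C8 bond order of 1.52.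

The lengths come next. The reactant has C9-O4 at 1.46 Å at the reactant end of the path, and the computed saddle point shows a C9-O4 length of 2.07 Å at the saddle. The guess of 2.30 Å for C9-O4 proved 0.23 Å too long. The product has C2-C5 of length 1.56 Å in the path's last minimum, and the saddle point has C2-C5 measuring 2.22 Å in the transition structure. As to the forming bond, the guess of 2.45 Å for C2-C5 proved 0.23 Å too long. The potential aims to copy ωB97M-V in def2-TZVPD. A shift fitted to DFT on related steps lowered the energy of the saddle point by three tenths of a kcal/mol.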